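The bonds stay the same on both sides of this step, and every atom keeps its partners. Here is my molecule: `C(=O)(c1cc(ccc1)NC(NCC[CH2:6][N:3]1[CH2:7][CH2:1][N:4]([C@H:8]([CH2:2]1)[CH2:5]c1ccc(F)cc1)C(C)=O)=O)C`. The moving part is the ring itself. I walk it as C7-C1-N4-C8-C2-N3, and the N3-C7 bond closes it. N3 and N4 sit across the ring from each other. N4 carries the acetyl group. C8 carries the fluorobenzyl group through C5. N3 carries a chain through C6, and that chain runs on to a urea and an acetylphenyl ring. The step is a piperazine ring leaving its chair. I look at the start first. C5 on C8 is axial and C6 on N3 is equatorial in the starting chair. A chair with an axial group need not be the lower of the ring's two chairs. Behind the energies and geometries stands OrbMol v2, which is a neural network potential.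

The forecaster took N4, with its acetyl group, as a nearly flat nitrogen whose amide bond held the C1-N4-C8 stretch of the ring close to planar, and reasoned that this flattening already paid for part of the distortion a boat needs. It judged N3 a pyramidal amine whose cheap inversion added little resistance, letting the chain on C6 stay roughly equatorial-like as the ring twisted. It held that C5 sat axial because an equatorial benzyl group would clash with the acetyl group in the amide plane, and that the twist-boat had to keep C5 pseudo-axial while the amide stayed unrotated. It placed the main cost in eclipsing around the C7-C1 and C8-C2 bonds in a half-chair-like region, and thought nitrogen's fewer hydrogens made that torsional cost lower than in a carbocycle. It then trimmed its barrier a little for the flat amide nitrogen. For the twist-boat it set the lost staggering against relief for the axial benzyl group from its contacts with axial hydrogens, and against the aryl ring folding favourably over the ring in the gas phase.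

Now I turn to the calculation. The zero is the starting minimum, in gas-phase electronic energy, unless noted. How far up does the path go? It climbs to a saddle point 9.9 kcal/mol above the start in electronic energy. The barrier belongs to one starting conformer. The guess for the barrier in electronic energy, 9.5 kcal/mol, lay 0.4 kcal/mol too low. Heat and entropy enter next, and I read a free energy barrier of 9.9 kcal/mol at 298 K (low modes after Grimme). Where does the step end? The step ends 7.7 kcal/mol above its start in electronic energy. The guess of 4.5 kcal/mol for end minus start in electronic energy ended up 3.2 kcal/mol too low. The potential mimics ωB97M-V/def2-TZVPD. The free energy of the step at 298 K comes to 6.8 kcal/mol. The end minimum sits behind a return barrier of 2.2 kcal/mol in electronic energy. What does the ring become? The two minima are a chair and a boat-like form. The total pucker of the ring moves from 0.55 Å through 0.61 Å at the transition state to 0.72 Å. What happens at the nitrogens? In the chair the total of the bond angles around N3 is about 330°, at the transition state 331°, in the boat-like form about 340°. The angle sum at N4 reads 358° at the saddle, against about 360° in the chair and about 360° in the boat-like form. I close my notes on this path. Other ways out of this chair, and the other chair, were not computed.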